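Two bonds have to break in `COC(=O)[C:1]1=[C:2](C=O)[C@@H:7]2CC[C@H:6]1[C:8]2=[O:5]>>COC(=O)[C:1]1=[CH:6]CC[CH:7]=[C:2]1C=O.[C-:8]#[O+:5]`: C7-C8 and C6-C8. As drawn, from left to right, this step is a cheletropic loss of carbon monoxide from a cyclic ketone to a diene. The reactant `COC(=O)[C:1]1=[C:2](C=O)[C@@H:7]2CC[C@H:6]1[C:8]2=[O:5]` is a bicyclic ketone. Its six-membered carbon ring runs through C1, C2, C7, two methylene carbons and C6, and the carbonyl carbon C8 spans that ring as a one-atom bridge between C6 and C7. C8 carries O5 as its carbonyl oxygen and has no hydrogen. C6 and C7 each carry one hydrogen. C1 and C2 share the double bond of the ring; C1 bears the methyl ester group and C2 bears the formyl group. Both bonds that break belong to C8, which leaves with O5 as carbon monoxide, `[C-:8]#[O+:5]`. The other product, `COC(=O)[C:1]1=[CH:6]CC[CH:7]=[C:2]1C=O`, is a six-membered ring with two new double bonds. C7-C2 rises to a double bond, C1-C6 rises to a double bond, and C2-C1 drops to a single bond. C6 and C7 now each bear a hydrogen, a methylene carbon and a double-bond partner in the ring. C8-O5, drawn double in the ketone, is drawn triple in the carbon monoxide. Both barriers count from the reactant at its lowest located minimum, at B3LYP-D3(BJ)/def2-SVP, with geometries and harmonic frequencies of that level, as an ideal gas at 298.15 K and 1 atm; in this class one molecule passes through the saddle point. Zero-point energy, thermal enthalpy and entropy all change on the way up; the first two changes, and minus the temperature times the third, make the electronic barrier a free energy of activation. This step's barrier: 33.5 kcal/mol in electronic energy, 30.5 kcal/mol in free energy; the correction is -3.0 kcal/mol. The entropy term alone comes to -0.9 kcal/mol: a single molecule keeps its translation and nearly all its rotation on the way to the saddle point. In the 386 steps counted for this class the median correction is -3.0 kcal/mol, four in five from -3.6 kcal/mol to -2.4 kcal/mol; this step's correction lies inside that range. With only the electronic barrier of a further step in hand: take off 3.0 kcal/mol, keep 0.6 kcal/mol as margin; at least four of five counted steps lay inside. For this step the median correction gives 30.5 kcal/mol, the computed barrier 30.5 kcal/mol: a gap of 0.0 kcal/mol, inside the margin.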